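Note to self, bonds first: in `CC(=O)c1ccc([C:4](=[CH2:1])[CH2:2][Se@@:6](C)=[O:8])cc1>>CC(=O)c1ccc([C:4]([CH2:1][O:8][Se:6]C)=[CH2:2])cc1`, C1-O8 has to form and C2-Se6 has to break. The step drawn here, read from left to right, is a [2,3]-sigmatropic rearrangement of an allylic sulfoxide or selenoxide (the Mislow-Evans type). The reactant is an open-chain allylic selenoxide. C1 is a terminal methylene carbon, joined by a double bond to C4. C4 carries a benzene ring and C2, a methylene carbon whose other bond goes to Se6. Se6 holds O8 by a double bond as drawn, carries a methyl group, and is a stereocentre. The benzene ring has C4 on one carbon and an acetyl group on the carbon opposite, in the para position. C1 and C2 each carry two hydrogens, and the one substituent on the three-carbon allyl unit is that ring at C4. As drawn, C1-C4 drops to a single bond, C4-C2 rises to a double bond and Se6-O8 drops to a single bond. At the saddle point the reacting atoms form a ring of five atoms: C1, C4, C2, Se6 and O8. In the product O8 bears C1 and Se6, Se6 bears O8 and the methyl group with no stereo mark, and C2 is the new terminal methylene carbon. Geometries from B3LYP-D3(BJ)/def2-SVP; on them electronic energies in the gas phase, barriers from the reactant at its lowest located minimum. From B3LYP-D3(BJ)/def2-SVP to B3LYP-D3(BJ)/def2-TZVP this step's barrier goes from 10.5 kcal/mol to 12.5 kcal/mol: by +2.0 kcal/mol. Among the 115 steps of its class computed alike the median move is +5.9 kcal/mol; between +2.4 kcal/mol and +7.3 kcal/mol lie eight of ten: this step lies under the lower end of that span. To estimate the barrier at B3LYP-D3(BJ)/def2-TZVP of a next step computed alike, take its barrier at B3LYP-D3(BJ)/def2-SVP, add the median of the class and keep 3.5 kcal/mol as allowance; eight of ten or more of the counted steps lay inside. If nothing is added, this step's barrier at B3LYP-D3(BJ)/def2-SVP is 2.0 kcal/mol off the one at B3LYP-D3(BJ)/def2-TZVP; the sum with the median, 16.4 kcal/mol, is 3.9 kcal/mol off, outside the allowance; for this one step adding the median widens the miss. None of the 115 steps counted is this step.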